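The forecaster could see the structures, the bonds that change, the level and the medium. It could see no number of the calculation.

The step as drawn is `CC[C:2]1=[CH:9][S:4][C:5](C)(C)[CH:1]=[CH:3]1>>CC/[C:2]([CH:9]=[S:4])=[CH:3]/[CH:1]=[C:5](C)C`. As drawn, from left to right, this step is a six-electron ring opening of a 2H-thiopyran, in which the bond from sulfur to the saturated ring carbon breaks, to an open-chain thiocarbonyl compound with a cis middle double bond.

The ring has six atoms: S4, C9, C2, C3, C1 and C5. C5 carries two methyl groups and C2 carries an ethyl group. S4-C5 is the bond that breaks. S4-C9 rises to a double bond, C5-C1 rises to a double bond and C3-C2 rises to a double bond. C1-C3 drops to a single bond and C2-C9 drops to a single bond.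

What would a reader of these structures make of the step? From the structures one would expect the two methyl groups on C5 to help, since partial positive character and then alkene character should develop at that carbon as S4-C5 stretches. The forecaster reasoned that this help would lower the barrier against an unsubstituted ring. It reasoned that sulfur would have to build a poor pi bond to carbon, and it expected the open chain to be less stable than the ring. The forecaster judged that the barrier would come from the cost of starting that weak bond set against the help of the methyl groups. The forecaster thought the step would be uphill overall, and it reasoned that this would push the transition state toward the product side. The forecaster concluded that the transition state would be late. S4-C5 should then stand well beyond a normal single bond at the saddle point, and it should still fall short of a nonbonded distance.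

First the height of the climb. The level is B3LYP-D3(BJ)/def2-TZVP//B3LYP-D3(BJ)/def2-SVP in the gas phase and the energies are given in electronic energy, unless something else is named; a barrier is counted from the minimum at the reactant end of the path. For the ring opening the calculation gives a barrier in electronic energy above the minimum at the reactant end of the path at B3LYP-D3(BJ)/def2-TZVP//B3LYP-D3(BJ)/def2-SVP in the gas phase that comes to 24.3 kcal/mol. The blind forecast of 32.0 kcal/mol for the barrier in electronic energy above the minimum at the reactant end of the path at B3LYP-D3(BJ)/def2-TZVP//B3LYP-D3(BJ)/def2-SVP in the gas phase came out 7.7 kcal/mol too high.

And the two ends of the path? The step as a whole comes with an 18.7 kcal/mol reaction energy in electronic energy between the minima at the two ends of the path at B3LYP-D3(BJ)/def2-TZVP//B3LYP-D3(BJ)/def2-SVP in the gas phase. What lies between them? The path has a single stage.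

Now the breaking bond. The path starts with S4-C5 at 1.86 Å at the reactant end of the path and reaches S4-C5 at 2.64 Å at the transition state. The forecast of 2.50 Å for S4-C5 came out 0.14 Å too short, which counts as a hit.

What remains is the state of the bonds at the saddle point. The bond orders are of Wiberg's kind, in the IAO basis and the charges are IAO charges, at B3LYP-D3(BJ)/def2-SVP. The breaking bond shows a bond order of 0.28 for S4-C5 at the transition state, and S4-C5 stands at 74% of its change in bond order. Of the bonds drawn double in the open chain, the optimised structure has a bond order of 1.55 for S4-C9, a bond order of 1.46 for C5-C1 and a bond order of 1.41 for C3-C2. Of the bonds drawn single there, it has a bond order of 1.37 for C1-C3 and a bond order of 1.35 for C2-C9. The blind forecast that the transition state would be late holds: the transition state is late. On the same geometries the more reliable ωB97M-V/def2-TZVP gives this step a barrier of 32.2 kcal/mol and a reaction energy of +24.9 kcal/mol.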